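`C[N+:1](C)([C@@H:8](CCc1ccco1)[CH3:3])[O-:4]`

Which of the bonds H3-O4, H3-C3 and C8-N1 have to be made, and which broken, in `C[N+:1](C)([C@@H:8](CCc1ccco1)[CH3:3])[O-:4]>>c1coc(CC[CH:8]=[CH2:3])c1.C[N:1](C)[OH:4]`? As drawn, from left to right, this step is a Cope elimination.

What is the reactant? It is a single molecule, an amine oxide. N1 carries a formal positive charge and is bonded to two methyl groups, to C8 and to O4, which carries a formal negative charge. C8 is a stereocentre. It bears one hydrogen, the methyl carbon C3 and a two-carbon chain. That chain ends at a five-membered furan ring, attached at the ring carbon next to the ring oxygen.

Which bonds change? H3 is one of the hydrogens on C3. H3-C3 breaks and H3-O4 forms, and C8-N1 breaks in the same step. One bond forms and two break, and the single molecule gives two.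

What is new on the right? One product is a terminal alkene: C3-C8 rises to a double bond, C3 is now a methylene end, and C8 bears one hydrogen and the chain to the furan ring. The other product is a hydroxylamine: O4 bears the former H3 as a hydroxyl group, and N1 and O4 carry no formal charge.

Measured from the reactant at its lowest located minimum, the two barriers share one level, B3LYP-D3(BJ)/def2-SVP, which also gave geometries and harmonic frequencies; the gas counts as ideal, 1 atm, 298.15 K; in this class one molecule passes through the saddle point. Zero-point energy, thermal enthalpy and entropy all change on the way up; the first two changes, and minus the temperature times the third, make the electronic barrier a free energy of activation. This step shows 19.1 kcal/mol as electronic barrier and 14.0 kcal/mol in free energy, hence a correction of -5.1 kcal/mol. A lone molecule gives up neither its translation nor much of its rotation on the way up, so the entropy term stays small: -0.9 kcal/mol.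

Over 86 counted steps of the class: a median correction of -4.5 kcal/mol, -5.5 kcal/mol to -3.5 kcal/mol for four in five; this step's correction lies inside that range. Taking 4.5 kcal/mol off the electronic barrier of each of these steps gave the one in free energy to within 1.0 kcal/mol in at least four cases in five: the margin to keep. What the median correction gives here, 14.6 kcal/mol, misses the computed 14.0 kcal/mol by 0.6 kcal/mol: inside the margin. On the same geometries the more reliable ωB97M-V/def2-TZVP gives this step an electronic barrier of 26.4 kcal/mol.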